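Question: for the loss of methane from `[CH3:6][O:9][C@@H:4]([CH3:1])CCO`, how high is the barrier, and how far does the number differ from one level of theory to another when the geometries are kept?

Answer. C4-C1 breaks and C6-H6 breaks, while C1-H6 forms. With labels the step is `OCC[C@@H:4]([O:9][CH3:6])[CH3:1]>>OCC[CH:4]=[O+:9][CH2-:6].[CH4:1]`. In the reactant, C4 carries the methyl carbon C1, the ether oxygen O9 and the chain that ends in the hydroxyl group. O9 in turn carries the methyl carbon C6, and H6 is one of the hydrogens on C6. The methyl group C1 leaves C4 and takes H6 with it, so methane `C` is set free. What remains is `[CH2-:6][O+:9]=[CH:4]CCO`, drawn with a formal positive charge on O9 and a formal negative charge on C6. O9-C4 rises to a double bond. The hydroxyl group and the two methylene groups next to it are drawn the same on both sides of the arrow.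

Two products come from one molecule, and one of them is drawn with separated charges. What does this step cost, and what does the pair of products cost against the reactant? A convention comes before any energy: unless something else is named, an energy here is an electronic energy at B3LYP-D3(BJ)/def2-SVP in the gas phase, and a barrier is counted from the minimum at the reactant end of the path.

At the level of the geometries, the climb to the saddle point appears as a barrier in electronic energy above the minimum at the reactant end of the path at B3LYP-D3(BJ)/def2-SVP in the gas phase that comes to 90.5 kcal/mol. For the far end of the path the same treatment yields a reaction energy in electronic energy between the minima at the two ends of the path at B3LYP-D3(BJ)/def2-SVP in the gas phase that comes to 69.8 kcal/mol.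

What do the other two levels give as single points on these structures? The calculation finds a barrier in electronic energy above the minimum at the reactant end of the path at M06-2X/def2-TZVP//B3LYP-D3(BJ)/def2-SVP in the gas phase that comes to 97.3 kcal/mol. As for the shift, set against B3LYP-D3(BJ)/def2-SVP, M06-2X/def2-TZVP//B3LYP-D3(BJ)/def2-SVP raises the barrier, counted from the minimum at the reactant end of the path, by 6.9 kcal/mol, both in electronic energy in the gas phase. The products then stand at a reaction energy in electronic energy between the minima at the two ends of the path at M06-2X/def2-TZVP//B3LYP-D3(BJ)/def2-SVP in the gas phase that comes to 75.9 kcal/mol.

The remaining level has a barrier in electronic energy above the minimum at the reactant end of the path at ωB97M-V/def2-TZVP//B3LYP-D3(BJ)/def2-SVP in the gas phase that comes to 97.7 kcal/mol. Here, set against B3LYP-D3(BJ)/def2-SVP, ωB97M-V/def2-TZVP//B3LYP-D3(BJ)/def2-SVP raises the barrier, counted from the minimum at the reactant end of the path, by 7.2 kcal/mol, both in electronic energy in the gas phase. Its value for the whole step is a reaction energy in electronic energy between the minima at the two ends of the path at ωB97M-V/def2-TZVP//B3LYP-D3(BJ)/def2-SVP in the gas phase that comes to 77.5 kcal/mol.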